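`CO[B:7](OC)[C@@H:3]1[CH:8]=[CH:2][CH:9]=[C:6]1C#N`

In the reactant the dimethoxyboryl group sits on C3, a ring carbon that also carries one hydrogen. Next to it stands C6, which carries the cyano group and is drawn with a double bond to C9. On the other side, C3 is joined to C8, and C8 is drawn with a double bond to C2. The ring has five atoms, and C2 and C9 close it by a single bond. The step as drawn is `CO[B:7](OC)[C@@H:3]1[CH:8]=[CH:2][CH:9]=[C:6]1C#N>>CO[B:7](OC)[C@:6]1(C#N)[CH:3]=[CH:8][CH:2]=[CH:9]1`. The step drawn here, read from left to right, is a [1,5]-sigmatropic shift of a boryl group around a cyclopentadiene ring. In it B7-C6 forms and B7-C3 breaks. C3-C8 and C9-C2 each rise to a double bond, while C6-C9 and C2-C8 each drop to a single bond. In the product, C6 carries both the boron and the cyano group.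

From these structures one would expect boron to pass over the edge between C3 and C6, with its empty orbital overlapping both carbons at once. The forecaster reasoned that this vacant orbital should make the shift easy. The two alkoxy groups should feed electrons into that orbital and so make the barrier harder to cross. The cyano group would lose its conjugation with the ring, so the product should lie above the reactant. The forecaster weighed these effects to arrive at a figure for the barrier. The forecaster thought that a single bridged structure would make the two boron bonds change simultaneously, with neither leading. The path should then run as one continuous stage. The uphill outcome should pull the transition state toward the product, but a bridged migration should stay close to symmetric, so the transition state should be central.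

For the calculation, the level is B3LYP-D3(BJ)/def2-SVP in the gas phase and the energies are given in electronic energy, unless something else is named; a barrier is counted from the minimum at the reactant end of the path. Bond orders are Wiberg bond orders in the IAO basis. Look at B7 and its two ring carbons, C6 and C3. 25% into the stretch of the path in which the bonds change, the electronic energy at B3LYP-D3(BJ)/def2-SVP in the gas phase stands at 8.0 kcal/mol above the minimum at the reactant end of the path; B7-C6 is 2.22 Å long (bond order 0.12), B7-C3 is 1.64 Å long (0.79).

Where does the transition state lie? The transition state comes at 55% of the stretch of the path in which the bonds change. The blind forecast that the transition state would be central holds: judged by how far the bond changes have come at the transition state, 56% on average (under 40% early, over 60% late), the transition state is central; the per cent of the stretch says where it lies on the way, which is another measure.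

How high is it? In the calculation the climb to that transition state comes to a barrier of 18.3 kcal/mol in electronic energy above the minimum at the reactant end of the path at ωB97M-V/def2-TZVP//B3LYP-D3(BJ)/def2-SVP in the gas phase. Beside it stands a barrier of 18.9 kcal/mol in electronic energy above the minimum at the reactant end of the path at B3LYP-D3(BJ)/def2-SVP in the gas phase. The blind forecast of 18.0 kcal/mol for the barrier in electronic energy above the minimum at the reactant end of the path at B3LYP-D3(BJ)/def2-SVP in the gas phase was 0.9 kcal/mol too low, which counts as a hit.

For the two boron bonds, B7-C6 reaches half of its change at 51% of the stretch of the path in which the bonds change, and B7-C3 reaches half of its change at 53% of that stretch. Concerning the sequence, the blind forecast that the two bonds would change together along the path is left without a verdict here. The forecast that the path would run in one stage holds: along the path the bonds change in one stage.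

Back to B7, C6 and C3 on the far side of the transition state. 74% into the stretch of the path in which the bonds change, the electronic energy at B3LYP-D3(BJ)/def2-SVP in the gas phase stands at 14.7 kcal/mol above the minimum at the reactant end of the path; B7-C6 is 1.67 Å long (bond order 0.72), B7-C3 is 2.14 Å long (0.16).

There, at 74% of that stretch the path is not yet at its end: the energy there lies 4.8 kcal/mol above the minimum at the product end of the path. The step has a reaction energy in electronic energy between the minima at the two ends of the path at B3LYP-D3(BJ)/def2-SVP in the gas phase that comes to 9.9 kcal/mol.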